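Which bonds have to be made and broken, between which labelled atoms, in `O=[C:9]1[CH2:7]/[C:1](=C/c2ccoc2)[O:5]1>>O=[C:9]=[O:5].C(c1ccoc1)=[C:1]=[CH2:7]`?

As drawn, from left to right, this step is a loss of carbon dioxide from a 4-alkylidene beta-lactone to an allene.

Two bonds have to break: C7-C9 and O5-C1. C7-C1 rises to a double bond, and C9-O5 rises to a double bond. Each of these two atom pairs is joined by a single bond on the left side, and the right side holds no bond between atoms that were apart on the left.

The reactant `O=[C:9]1[CH2:7]/[C:1](=C/c2ccoc2)[O:5]1` contains a four-membered lactone ring. Going round it, C1 is bonded to C7, C7 to C9, C9 to O5 and O5 back to C1. C7 is a methylene carbon with two hydrogens. C9 is the carbonyl carbon of the lactone. C1 carries the exocyclic double bond, whose outer carbon bears one hydrogen and a furan ring, attached through a ring carbon that has no bond to the furan oxygen.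

On the right stand two molecules. In carbon dioxide, `O=[C:9]=[O:5]`, C9 is the central carbon, with O5 and the carbonyl oxygen of the lactone on either side. In the allene `[CH2:7]=[C:1]=Cc1ccoc1`, C1 is the central carbon, C7 is the methylene end, and the carbon bearing the furan ring is the other end.

Reaction energies are differences between the separate, relaxed molecules of the two sides; the energies are electronic, in the gas phase; the geometries come from B3LYP-D3(BJ)/def2-SVP and stay the same at both levels.

This step's reaction energy is 2.1 kcal/mol at B3LYP-D3(BJ)/def2-SVP and -4.1 kcal/mol at B3LYP-D3(BJ)/def2-TZVP; the shift is -6.2 kcal/mol; the reaction energy's sign turns between the two levels.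

In this class, with 60 steps counted, the median shift is -6.2 kcal/mol, with eight of ten between -7.3 kcal/mol and -5.8 kcal/mol; this step is among those counted and lies inside that span.

For a further step of this class, the estimate of the reaction energy at B3LYP-D3(BJ)/def2-TZVP is the value at B3LYP-D3(BJ)/def2-SVP less 6.2 kcal/mol, usually to within 1.1 kcal/mol, as far as that span reaches from the median; what the margin covers is the shift's spread among the counted steps, not the error of either level.

Worked on this step, 2.1 kcal/mol less 6.2 kcal/mol makes -4.1 kcal/mol: the value at B3LYP-D3(BJ)/def2-TZVP, to the tenth.

How often such an estimate holds was counted on some computed cases of the class; for further cases it may hold less often.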